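`[Pd+:2]<-1(<-[n:6]2c(-c3[n:1]1cccc3)cccc2)[CH2:5][CH2:3]c1nc2c(n1Cc1ccc(cc1)OC)cc(c(c2)Cl)Cl`

Next to the palladium sit the ring nitrogens N1 and N6 and the chain carbon C5, which runs on to C3; C3 in turn carries the hydrogen H3 and a benzimidazole with chlorines on its benzene ring and a para-methoxybenzyl group on a ring nitrogen. Here is the step, from start to end: `[Pd+:2]<-1(<-[n:6]2c(-c3[n:1]1cccc3)cccc2)[CH2:5][CH2:3]c1nc2c(n1Cc1ccc(cc1)OC)cc(c(c2)Cl)Cl>>[PdH+:2]<-1<-2(<-[CH2:5]=[CH:3]2c2n(Cc3ccc(OC)cc3)c3cc(c(Cl)cc3n2)Cl)<-[n:6]2ccccc2-c2cccc[n:1]21`

As drawn, the step is a beta-hydride elimination at cationic palladium. In the drawing Pd2-H3 forms while C3-H3 breaks; C3 joins Pd2 as part of the bound alkene. Before the shape, a word on the tools. A neural network potential named OrbMol v2 supplied energies and coordinates. At the start Pd2 carries bipyridine.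

The drawing leaves H3 sitting on C3 alone: what else holds it at the start? At the start H3 and C3 are held by Pd2 in an agostic contact, which the drawing does not show. What stands opposite what on the metal, and which arrangements entered the calculation? At the start C5 stands across Pd2 from N6, at the end the former H3 from N1, and no rearranged form was examined. What charge does the whole carry, and does anything pair with it? The complex is a singly charged cation, taken without a counterion.

Now the three points, starting with the atom in motion. In the reactant form C3-H3 is 1.21 Å, at the saddle point 1.69 Å. Pd2-H3 is 1.54 Å in the transition structure and 1.52 Å in the product form. Next, the metal's grip on the chain carbons. Pd2-C3 goes from 2.26 Å in the reactant form to 2.21 Å in the transition structure. Pd2-C5 is 2.08 Å at the saddle, against 1.99 Å in the reactant form and 2.19 Å in the product form. Then look along the chain between them. In the reactant form C5-C3 is 1.48 Å, at the saddle point 1.40 Å, in the product form 1.37 Å. On the ligand side, Pd2-N1 passes from 2.07 Å through 2.14 Å at the transition state to 2.18 Å, and Pd2-N6 runs from 2.14 Å through 2.10 Å in the transition structure to 2.07 Å.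

Now for the energies. OrbMol v2 approximates ωB97M-V/def2-TZVPD, and a small network taught at that level on similar steps corrected the electronic energies. And the moving hydrogen: does its zero-point motion sit in the numbers? Zero-point energy is missing from the electronic energies, and a hydrogen moves in this step. Gas-phase electronic energy is meant, measured from the starting form, unless noted. The search locates a saddle point 5.5 kcal/mol above the start in electronic energy. The barrier rests on one starting conformer. The same saddle carries 4.4 kcal/mol as the free energy of activation at 298 K and one atmosphere (Grimme's treatment of low modes). The correction enters the electronic energy only, and the thermal terms are the potential's own. Last, the balance of the whole step. End minus start is -0.8 kcal/mol in electronic energy, too little to call one the lower. In free energy at 298 K the end lies at -0.6 kcal/mol against the start.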